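`[H]/[N:2]=[CH:1]\[C:7](O)=[CH:4]\C`

Let us start with the bookkeeping of bonds. One new bond, C4-N2, forms, and that is the only bond that is made outright; nothing is broken outright. Look at the starting material, `[H]/[N:2]=[CH:1]\[C:7](O)=[CH:4]\C`. You see a chain of four reacting atoms: N2 is doubly bonded to C1, C1 is singly bonded to C7, and C7 is doubly bonded to C4. C7 carries the hydroxyl group, C4 carries a methyl group, and N2 carries a hydrogen atom. Now look at the product, `C[CH:4]1[NH:2][CH:1]=[C:7]1O`. The two ends of the chain are joined. What happens to the bonds in between? C7-C4 drops to a single bond. C7-C1 rises to a double bond. C1-N2 drops to a single bond. At the saddle point the reacting atoms form a ring of four atoms.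

The saddle point and the minima on both sides of it were optimised at B3LYP-D3(BJ)/def2-SVP, and every other level you are about to meet is a single point on those geometries. So here is what you need to ask. How high is the climb to this saddle point? How does the number move when the dispersion term is left away? How does it move with a different functional and basis set? And how do reactant and product lie against each other?

One convention comes ahead of any number: energies are given in electronic energy at B3LYP-D3(BJ)/def2-SVP in the gas phase, unless something else is named, and a barrier is counted from the minimum at the reactant end of the path.

Now the barriers. The calculation gives this: on the geometries optimised at B3LYP-D3(BJ)/def2-SVP, the saddle point's and those of the minima on both sides, the barrier in electronic energy above the minimum at the reactant end of the path in the gas phase comes to 54.2 kcal/mol at B3LYP-D3(BJ)/def2-SVP, 54.6 kcal/mol at B3LYP/def2-SVP and 55.5 kcal/mol at M06-2X/def2-TZVP.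

What about the two ends of the path? For the geometry's own level the calculation gives a reaction energy in electronic energy between the minima at the two ends of the path at B3LYP-D3(BJ)/def2-SVP in the gas phase that comes to 20.0 kcal/mol. Next you have a reaction energy in electronic energy between the minima at the two ends of the path at B3LYP/def2-SVP//B3LYP-D3(BJ)/def2-SVP in the gas phase that comes to 20.1 kcal/mol. Then comes a reaction energy in electronic energy between the minima at the two ends of the path at M06-2X/def2-TZVP//B3LYP-D3(BJ)/def2-SVP in the gas phase that comes to 17.7 kcal/mol.

Finally the shifts of the barrier, in the same order of levels. For the level lacking the dispersion term, in electronic energy in the gas phase, the change from B3LYP-D3(BJ)/def2-SVP to B3LYP/def2-SVP//B3LYP-D3(BJ)/def2-SVP moves the barrier, counted from the minimum at the reactant end of the path, by 0.3 kcal/mol, which counts as about the same. For the remaining level, in electronic energy in the gas phase, the change from B3LYP-D3(BJ)/def2-SVP to M06-2X/def2-TZVP//B3LYP-D3(BJ)/def2-SVP raises the barrier, counted from the minimum at the reactant end of the path, by 1.2 kcal/mol.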